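Look at `C[C:9]#[N+:5][CH-:4]/[C:6](C)=[N:3]/c1cccnc1>>C[c:9]1[n:5][cH:4][c:6](C)[n:3]1-c1cccnc1`: the bond that has to be made is C9-N3, and three others have to change, C4-C6, C9-N5 and C6-N3. The step drawn here, read from left to right, is a ring closure of a C-imidoyl nitrile ylide to an imidazole.

What do you have on the left? One open-chain molecule. Start at its methyl end: a methyl group sits on C9, and C9 is triply bonded to N5, which carries the formal plus charge. N5 is bonded to C4, a carbon with one hydrogen and the formal minus charge. C4 is singly bonded to C6, which bears another methyl group and a double bond to N3. And what sits on N3? A pyridine ring, joined through a ring carbon, with one further ring carbon between that point of attachment and the ring nitrogen.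

Now follow the atoms that carry labels. You can walk from C9 through N5, C4 and C6 to N3, five atoms in all, so C9-N3 closes a ring. Does any bond break outright? None does: every atom stays bonded to the neighbours it had. C9-N5 is drawn as a triple bond on the left and as a ring bond on the right. C6-N3 is drawn as a double bond on the left and as a ring bond on the right. C4-C6 gains double-bond character.

What is new on the right? A neutral imidazole, with a five-membered ring and both formal charges gone. N3 now bears the pyridine ring as a ring nitrogen, C9 and C6 each bear a methyl group, C4 bears its hydrogen, and N5 bears nothing beyond its two ring neighbours.

Counted from the reactant at its lowest located minimum; in this class one molecule passes through the saddle point; all at B3LYP-D3(BJ)/def2-SVP, geometries and harmonic frequencies too, as an ideal gas at 298.15 K and 1 atm. The Gibbs free energy of activation is the electronic barrier plus the changes in zero-point energy and thermal enthalpy, plus the entropy term, which is minus the temperature times the change in entropy. A correction of +1.1 kcal/mol leads from 1.3 kcal/mol in electronic energy to 2.4 kcal/mol in free energy. One molecule keeps its translation and nearly all its rotation: the entropy term alone comes to +1.8 kcal/mol. 43 reactions counted for the class: a median correction of +0.7 kcal/mol, four in five between +0.2 kcal/mol and +1.1 kcal/mol; here it lies at the upper end of that range. For a further reaction of the class: its electronic barrier plus 0.7 kcal/mol, margin 0.5 kcal/mol: enough in at least four of five counted reactions. Here: 1.3 kcal/mol plus 0.7 kcal/mol makes 2.0 kcal/mol, against 2.4 kcal/mol computed: 0.4 kcal/mol apart, inside the margin.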